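Given `C[CH:4]=[N+:1]=[N-:5].CN(C)[CH:8]=[CH2:3]>>CN(C)[C@@H:8]1[C@H:4](C)[N:1]=[N:5][CH2:3]1`, which bonds have to be made and broken, and how high is the barrier of this step?

The bonds to be made are C4-C8 and N5-C3, and C4-N1 and C8-C3 each drop to a single bond. As drawn, from left to right, this step is a 1,3-dipolar cycloaddition of a diazo compound to an alkene.

Let us take the two molecules in turn. The diazo compound `C[CH:4]=[N+:1]=[N-:5]` offers a chain of three reacting atoms: C4, N1 and N5. C4 bears a methyl group and one hydrogen, and it is drawn with a double bond to N1. N1 carries the formal positive charge. N5 stands at the end of the chain, has no substituent and carries the formal negative charge. The alkene `CN(C)[CH:8]=[CH2:3]` has its double bond between C8 and C3. C8 bears the dimethylamino group and one hydrogen, and C3 is a methylene end with two hydrogens.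

Now pair the ends of the two molecules. C4, at one end of the chain, takes C8 as its partner, and N5, at the other end, takes C3. Every pair of atoms bonded in the reactants stays bonded in the product, and N1-N5 is drawn as a double bond on both sides of the arrow.

The product `CN(C)[C@@H:8]1[C@H:4](C)[N:1]=[N:5][CH2:3]1` holds a new five-membered ring of C3, C4, C8, N1 and N5, and it carries no formal charges. C4 keeps its methyl group and C8 its dimethylamino group, and both carbons are drawn as stereocentres.

Barriers from the separated molecules, in electronic energy, in the gas phase, on geometries optimised at B3LYP-D3(BJ)/def2-SVP. The barrier of this step: 24.7 kcal/mol at B3LYP/def2-SVP; 16.8 kcal/mol at B3LYP-D3(BJ)/def2-SVP; the move, -7.9 kcal/mol. That move has a median of -8.4 kcal/mol in its class (633 steps computed alike) and runs from -10.2 kcal/mol to -6.8 kcal/mol in eight of ten: this step lies inside that span. What to allow for on a next step of this class computed alike: 1.8 kcal/mol around the barrier at B3LYP/def2-SVP with the class's median added, as in eight of ten or more of these steps. For this step too the sum came within the allowance: 16.3 kcal/mol, 0.5 kcal/mol from its barrier at B3LYP-D3(BJ)/def2-SVP.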